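What can be read off the drawing before any number is asked for? The reactant `O[C@@H:6]1[CH2:8][N:9]=[CH:5][O:3][CH2:2]1` is a ring of six atoms. C6 bears a hydroxyl group and has two methylene neighbours in the ring, C8 and C2. C8 is bonded to N9, which is drawn with a double bond to C5. C5 is bonded to O3, and O3 is bonded to C2. The products are `O[CH:6]=[CH2:2]` and `[N:9]([CH:5]=[O:3])=[CH2:8]`. Two ring bonds must go: C6-C8 breaks and C2-O3 breaks. In the drawn structures C6-C2 rises to a double bond, O3-C5 rises to a double bond, C5-N9 drops to a single bond, and N9-C8 rises to a double bond. All six reacting atoms lie in the one ring.

What would one expect from this alone? The forecaster reasoned that a stretching C6-C8 would leave positive charge on C6, where a lone pair of the hydroxyl oxygen could steady it. It reasoned that the pair left on C8 would be pushed through N9 and C5 toward O3 and would then expel O3 from C2. Opening at C2-O3 would, in the forecaster's view, leave a primary carbon with nothing to support it, so C6-C8 was expected to change before C2-O3. The forecaster thought the unevenness would not be enough for a plateau, so the path should run in one stage. The forecaster argued that two sigma bonds would have to be broken to a great extent before the new pi bonds could pay anything back, so the transition state should be late and the barrier should be high.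

Before any of this can be checked, two conventions have to be known. On the energies, what follows is electronic energy at B3LYP-D3(BJ)/def2-SVP in the gas phase wherever nothing else is named, with each barrier counted from the minimum at the reactant end of the path. On the bonds, the bond orders are of Wiberg's kind, in the IAO basis.

How do the two breaking bonds stand at the top of the path? The calculation gives that at 50% of the stretch of the path in which the bonds change the electronic energy at B3LYP-D3(BJ)/def2-SVP in the gas phase is 48.4 kcal/mol above the minimum at the reactant end of the path, with C6-C8 at 2.01 Å (bond order 0.46), C2-O3 at 2.18 Å (0.28). Where does the saddle point lie? The calculation gives that the transition state comes at 50% of the stretch of the path in which the bonds change. On its character: the blind forecast that the transition state would be late holds: judged by how far the bond changes have come, the transition state is late.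

Which of the two bonds goes sooner? The calculation finds that C6-C8 is half changed at 49% of the stretch of the path in which the bonds change, and that C2-O3 is half changed at 38% of that stretch. On the sequence: the blind forecast that C6-C8 would change before C2-O3 along the path has the numbers leaning against it: they put C2-O3 ahead, though not by enough on every measure for a firm call.

How high is the climb? The calculation gives a barrier of 48.4 kcal/mol in electronic energy above the minimum at the reactant end of the path at B3LYP-D3(BJ)/def2-SVP in the gas phase. A second level on the same geometry gives a barrier of 53.9 kcal/mol in electronic energy above the minimum at the reactant end of the path at ωB97M-V/def2-TZVP//B3LYP-D3(BJ)/def2-SVP in the gas phase. On the height: the blind forecast of 38.0 kcal/mol for the barrier in electronic energy above the minimum at the reactant end of the path at B3LYP-D3(BJ)/def2-SVP in the gas phase came out 10.4 kcal/mol too low.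

What remains of the ring bonds near the product end, and where is the energy there? The calculation gives that at 98% of the stretch of the path in which the bonds change the electronic energy at B3LYP-D3(BJ)/def2-SVP in the gas phase is 35.9 kcal/mol above the minimum at the reactant end of the path, with C6-C8 at 2.58 Å (bond order 0.07), C2-O3 at 2.63 Å (0.03). Is there any pause between the two ends? On the shape of the path: the blind forecast that the path would run in one stage holds: the path has a single stage.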